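I start with what the forecaster had on the desk. It had the two drawn structures, `[CH2:6]=[CH:4][CH2:8][S:9][C:2](=[CH2:7])[Si](C)(C)C` and `C=CCCC(=S)[Si](C)(C)C`, the list of bonds that change, and the chair ring of six reacting atoms. It had no energy, no length, no bond order.

I read the drawing myself. S9 joins C2 to C8. C2 carries the trimethylsilyl group and a double bond to C7. C8 is joined to C4, and C4 is double-bonded to C6. In the product C7-C6 forms. S9-C8 breaks. C2-S9 rises to a double bond, and so does C8-C4. C7-C2 drops to a single bond, and C4-C6 drops to a single bond too. Six atoms, six bonds, one loop. That is all the drawing gives me.

Now the forecaster's line of thought. The forecaster reasoned that the silyl group would steady the thiocarbonyl character growing at C2 and S9, so the barrier should come down somewhat against the parent sulfide. It thought that the bond from sulfur to carbon would be long and weak, so its cleavage should cost less than in the oxygen case. The forecaster inferred that both partial bonds of the ring should be long at the saddle point. It reasoned that the new thiocarbonyl pi bond would be weak, so the release of energy should be mild. The forecaster concluded that the transition state should therefore be central.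

On to the computed structure. I take the geometry before anything else. The new carbon-carbon contact is where I look at the start, and the optimised saddle point has C7-C6 at 2.12 Å at the transition state. The forecast of 2.35 Å for C7-C6 came out 0.23 Å too long. Next the bond from sulfur to the allyl carbon, which the saddle point shows as S9-C8 at 2.36 Å. For this distance, the forecast of 2.45 Å for S9-C8 came out 0.09 Å too long, which counts as a hit.

Is it a true saddle point? The vibrational analysis leaves a single imaginary frequency of 399i cm-1, and the path runs in one stage.

How far along is the ring? I need a convention: by bond order is meant the Wiberg bond order in the IAO basis, by charge the IAO charge, at B3LYP-D3(BJ)/def2-SVP. With that settled, C7-C6 has covered 44% of the way to its product bond order at the transition state, and S9-C8 has covered 53% of the way to its product bond order. I also note that on average the two forming and breaking bonds stand at 48% of their change in bond order. As to where the saddle point lies on the path, the blind forecast that the transition state would be central holds: this is a central transition state.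

Now the energies. I fix the bookkeeping once: barriers are counted from the minimum at the reactant end of the path; unless something else is named they are given in electronic energy, in the gas phase, at ωB97M-V/def2-TZVP//B3LYP-D3(BJ)/def2-SVP. The two ends of the path are linked by a reaction energy in electronic energy between the minima at the two ends of the path at ωB97M-V/def2-TZVP//B3LYP-D3(BJ)/def2-SVP in the gas phase that comes to -1.8 kcal/mol. Then the height of the pass. The calculation finds a 25.0 kcal/mol barrier in electronic energy above the minimum at the reactant end of the path at ωB97M-V/def2-TZVP//B3LYP-D3(BJ)/def2-SVP in the gas phase. The blind forecast of 24.0 kcal/mol for the barrier in electronic energy above the minimum at the reactant end of the path at ωB97M-V/def2-TZVP//B3LYP-D3(BJ)/def2-SVP in the gas phase came out 1.0 kcal/mol too low, which counts as a hit.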